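A: In `C[S@@:2]([CH2:7][CH3:5])=[N:3]S(=O)(=O)c1ncco1>>[CH2:5]=[CH2:7].C[S:2][NH:3]S(=O)(=O)c1ncco1`, H5-N3 has to form, and H5-C5 and C7-S2 have to break.

B: What becomes of the carbons?

A: C5-C7 rises to a double bond, while S2-N3 drops to a single bond. C5 and C7 leave as `C=C`, and the remainder is `CSNS(=O)(=O)c1ncco1`.

B: Read me the chain of atoms on the left.

A: S2 carries a methyl group, C7 and N3. C7 is joined to C5, and C5 bears H5. N3 carries the sulfonyl group, and that group stands on a five-membered ring. H5 passes from C5 to N3, so the atoms H5, C5, C7, S2 and N3 all take part.

A: The step drawn here, read from left to right, is a syn elimination of a sulfilimine over five centres, the nitrogen taking the beta hydrogen, giving an alkene and a sulfenamide.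

B: Where do the structures come from?

A: The saddle point and the minima on both sides were optimised at B3LYP-D3(BJ)/def2-SVP. Each other level in this discussion is a single point on those structures.

B: Then the questions are open. How high is the saddle point above the reactant? How far apart do the two sides lie? And what does each level make of these two quantities?

A: The level is B3LYP-D3(BJ)/def2-SVP in the gas phase and the energies are given in electronic energy, unless something else is named; a barrier is counted from the reactant at its lowest located minimum. On the optimised structures, the calculation gives a barrier of 25.1 kcal/mol above the reactant at its lowest located minimum, in electronic energy at B3LYP-D3(BJ)/def2-SVP in the gas phase.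

B: And the two sides?

A: Between the separated products and the reactant stands a reaction energy of 5.6 kcal/mol between the separate, relaxed molecules of the two sides, in electronic energy at B3LYP-D3(BJ)/def2-SVP in the gas phase.

B: Now the single points. What comes from B3LYP/6-31G(d)?

A: The step shows a barrier of 28.2 kcal/mol above the reactant at its lowest located minimum, in electronic energy at B3LYP/6-31G(d)//B3LYP-D3(BJ)/def2-SVP in the gas phase. On the same geometries, the two sides come with a reaction energy of 2.4 kcal/mol between the separate, relaxed molecules of the two sides, in electronic energy at B3LYP/6-31G(d)//B3LYP-D3(BJ)/def2-SVP in the gas phase. Going from B3LYP-D3(BJ)/def2-SVP to B3LYP/6-31G(d)//B3LYP-D3(BJ)/def2-SVP, in electronic energy in the gas phase, raises the barrier, counted from the reactant at its lowest located minimum, by 3.1 kcal/mol.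

B: Next, PBE0-D3(BJ)/def2-SVP.

A: Here the step has a barrier of 27.5 kcal/mol above the reactant at its lowest located minimum, in electronic energy at PBE0-D3(BJ)/def2-SVP//B3LYP-D3(BJ)/def2-SVP in the gas phase. The two sides come with a reaction energy of 10.5 kcal/mol between the separate, relaxed molecules of the two sides, in electronic energy at PBE0-D3(BJ)/def2-SVP//B3LYP-D3(BJ)/def2-SVP in the gas phase. Going from B3LYP-D3(BJ)/def2-SVP to PBE0-D3(BJ)/def2-SVP//B3LYP-D3(BJ)/def2-SVP, in electronic energy in the gas phase, raises the barrier, counted from the reactant at its lowest located minimum, by 2.4 kcal/mol.

B: And PBE0-D3(BJ)/def2-TZVP?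

A: The same structures carry a barrier of 32.6 kcal/mol above the reactant at its lowest located minimum, in electronic energy at PBE0-D3(BJ)/def2-TZVP//B3LYP-D3(BJ)/def2-SVP in the gas phase. Reactant and products stand apart by a reaction energy of 15.2 kcal/mol between the separate, relaxed molecules of the two sides, in electronic energy at PBE0-D3(BJ)/def2-TZVP//B3LYP-D3(BJ)/def2-SVP in the gas phase. Going from B3LYP-D3(BJ)/def2-SVP to PBE0-D3(BJ)/def2-TZVP//B3LYP-D3(BJ)/def2-SVP, in electronic energy in the gas phase, raises the barrier, counted from the reactant at its lowest located minimum, by 7.5 kcal/mol.

B: That leaves M06-2X/6-311+G(d,p).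

A: On the same geometries, the step has a barrier of 30.0 kcal/mol above the reactant at its lowest located minimum, in electronic energy at M06-2X/6-311+G(d,p)//B3LYP-D3(BJ)/def2-SVP in the gas phase. The two sides have a reaction energy of 4.1 kcal/mol between the separate, relaxed molecules of the two sides, in electronic energy at M06-2X/6-311+G(d,p)//B3LYP-D3(BJ)/def2-SVP in the gas phase. Going from B3LYP-D3(BJ)/def2-SVP to M06-2X/6-311+G(d,p)//B3LYP-D3(BJ)/def2-SVP, in electronic energy in the gas phase, raises the barrier, counted from the reactant at its lowest located minimum, by 4.9 kcal/mol.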